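The bonds to be made and broken lie between the labelled atoms of `C[c:7]1nc[cH:6][n:8][n:2]1.CC(C)[C:4]#[CH:5]>>CC(C)[c:4]1[cH:6]cn[c:7](C)[cH:5]1.[N:8]#[N:2]`. The step drawn here, read from left to right, is a Diels-Alder reaction of a triazine or pyridazine with an alkyne in which dinitrogen leaves in the same kinetic step. From the saddle point the path followed at this level leads down to the aromatic ring and dinitrogen and passes the bicyclic adduct's geometry without stopping at a minimum. C7-C5 and C6-C4 are the two bonds that form, and C7-N2 and N8-C6 are the two that break. The triazine is a six-membered ring of three carbons and three nitrogens in which N2 and N8 are neighbours. N2 is bonded to C7, which carries a methyl group and is also bonded to the unlabelled ring nitrogen. N8 is bonded to C6, which carries a hydrogen and is also bonded to the unlabelled ring carbon; that carbon and the unlabelled nitrogen are bonded to each other. C7 and C6 stand opposite each other in this ring. The alkyne has a triple bond between C4 and C5: C5 is the terminal carbon and carries a hydrogen, and C4 carries an isopropyl group. N2 and N8 leave as dinitrogen, with a triple bond between them. C4 and C5 are ring neighbours in the product, a pyridine, whose six-membered ring holds, in sequence, C4, C6, the unlabelled carbon, the unlabelled nitrogen, C7 and C5. As its zero a barrier has the separated molecules; one level serves throughout, B3LYP-D3(BJ)/def2-SVP, and the energies are electronic; nothing was optimised in a solvent model: the gas-phase geometries are kept, and the energy in such a model is computed on them as they are. For this step a barrier of 20.4 kcal/mol in a conductor-like polarizable continuum model of acetonitrile stands beside one of 21.5 kcal/mol in the SMD (solvation model based on density) continuum model of acetonitrile; the shift with the change of model is +1.1 kcal/mol. Among the steps counted for the class, 208 in all, the median shift of the barrier is +0.9 kcal/mol; eight of ten lie between +0.4 kcal/mol and +1.4 kcal/mol; this step is one of the counted; it lies within that span. Should a further step of the class come up, its barrier in the conductor-like model of acetonitrile plus 0.9 kcal/mol stands for the one in the SMD model of acetonitrile, in most cases within 0.5 kcal/mol, the span's greatest distance from the median; no error of a continuum model is in that margin, only the spread of the shift; the margin of this class is larger than half of its median shift (0.5 kcal/mol against 0.9 kcal/mol): in eight of ten counted steps the barrier shifts the same way, by +0.4 kcal/mol at one end and +1.4 kcal/mol at the other. With this step's own numbers the rule reads 20.4 kcal/mol plus 0.9 kcal/mol, or 21.3 kcal/mol; in the SMD model of acetonitrile the calculation finds 21.5 kcal/mol, so that 0.2 kcal/mol lies between the two, inside the margin; had nothing been added, 1.1 kcal/mol would lie between the two.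

How often such an estimate holds was counted on some computed cases of the class; for further cases it may hold less often.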